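`C[C:4]1=[C:5](C2CCCC2)[CH2:1][C:7](=[O:8])[CH2:3]1>>C[C:4]([C:5](C1CCCC1)=[CH2:1])=[CH2:3].[C-:7]#[O+:8]`

`CC(C)[C:5]1=[C:4](C)[CH2:3][C:7](=[O:8])[CH2:1]1>>CC(C)[C:5]([C:4](C)=[CH2:3])=[CH2:1].[C-:7]#[O+:8]`

The two reactions shown share their class: either one, taken from left to right as drawn, is a cheletropic loss of carbon monoxide from a cyclic ketone to a diene.

The single change between the two structures: C5 carries a cyclopentyl group in the cyclopentyl member and an isopropyl group in the isopropyl member. Each left-hand side is one molecule, a cyclic ketone with a five-membered ring that also holds a carbon-carbon double bond. In that ring, C7 carries the carbonyl oxygen O8 and stands between the methylene carbons C1 and C3, while C4 and C5 are the doubly bonded carbons. Each right-hand side is two molecules: an open-chain diene, and carbon monoxide made up of C7 and O8. The bond changes are the same in both members. C1-C7 breaks and C3-C7 breaks. C1-C5 rises to a double bond, and C4-C3 rises to a double bond. C5-C4 drops to a single bond. C7-O8 rises to a triple bond. The group that differs is bonded directly to C5 on both sides, in the ring on the left and in the diene on the right. C5 is one of the atoms whose bonds change.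

Either member's reaction energy is a difference between the separate, relaxed molecules of the two sides: right-hand side less left-hand side; the reaction energies compared are electronic ones, from the single level B3LYP-D3(BJ)/def2-SVP; reactants and products keep their gas-phase structures, and the solvent model is applied to these in a single-point calculation; a difference of 1.0 kcal/mol or less is too close to call; above that, the lower reaction energy is the more negative or less positive one. For the reaction energy in the gas phase the calculation returns 32.9 kcal/mol for the cyclopentyl member and 34.0 kcal/mol for the isopropyl member, so that the cyclopentyl member lies 1.1 kcal/mol lower. In a conductor-like polarizable continuum model of acetonitrile, 35.3 kcal/mol is computed as the reaction energy of the cyclopentyl member, 36.4 kcal/mol as that of the isopropyl member: the cyclopentyl member is lower in reaction energy by 1.1 kcal/mol. Subtracting the cyclopentyl member's reaction energy from the isopropyl member's gives the energy of a formal exchange: the isopropyl member's reaction forwards, the cyclopentyl member's backwards. The shifts from the gas phase to the conductor-like model of acetonitrile are +2.4 kcal/mol (the cyclopentyl member) and +2.4 kcal/mol (the isopropyl member): the difference stays at +1.1 kcal/mol, the same to the tenth. The count for this class covers 320 pairs built from 264 reactions: this change of medium shifts a reaction energy by 2.3 kcal/mol and the difference within a pair by 0.4 kcal/mol, median sizes; in eight pairs out of ten the difference changes by at most 0.9 kcal/mol; ranking is possible in the gas phase for 192 pairs: in the conductor-like model of acetonitrile the ranking comes out the same in 175, opposite in none, too close to call in 17; that count includes this pair. If the pair is a new one of this class, estimate the difference in the conductor-like model of acetonitrile by the one in the gas phase; eight times out of ten the two lie within 0.9 kcal/mol; the ranking is kept in 175 of 192 ranked pairs; for a single reaction energy the median shift is 2.3 kcal/mol, two times the difference's 0.4 kcal/mol or more; whether the continuum model is right in itself, these counts do not say. In this pair the difference is the same to the tenth at both settings, within the rule's 0.9 kcal/mol; in the gas phase as in the conductor-like model of acetonitrile, the lower reaction energy belongs to the cyclopentyl member.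

How often such an estimate holds was counted on some computed cases of the class; for further cases it may hold less often.

With the geometries unchanged, a better level, ωB97M-V/def2-TZVP, gives gas-phase reaction energies of +27.4 kcal/mol for the cyclopentyl member and +27.8 kcal/mol for the isopropyl member.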